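In `C[Si](C)(C)[C:5](=[CH2:7])[CH2:1][Se@@:2](C)=[O:4]>>C[Si](C)(C)[C:5]([CH2:7][O:4][Se:2]C)=[CH2:1]` the bond C7-O4 forms and the bond C1-Se2 breaks. The reactant is a selenoxide with an allyl part: Se2 bears a methyl group and the doubly bonded oxygen O4, and it is joined to the methylene carbon C1. C1 is attached to C5, the middle carbon of the allyl part, which carries a trimethylsilyl group and is doubly bonded to the methylene end C7. The two atoms that meet, O4 and C7, stand at opposite ends of the open chain C7, C5, C1, Se2, O4; at the transition state these five reacting atoms form a ring of five atoms. In the same step C5-C1 rises to a double bond, while C7-C5 and Se2-O4 each drop to a single bond. The product is new in three places: C7 now bears O4, O4 is a singly bonded link between C7 and Se2, and C1 has become the methylene end of the double bond at C5.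

We have computed 33 reactions of this reaction's class ourselves and counted them into a card (a summary in numbers, counted over reactions of one class); as drawn, each of them is a [2,3]-sigmatropic rearrangement of an allylic sulfoxide or selenoxide (the Mislow-Evans type); they all start from allyl methyl selenoxide, or an allyl methyl selenoxide with a group on the middle carbon or an (E) group on the far end carbon of the allyl part. The setting: electronic energy, ωB97M-V/def2-TZVP//B3LYP-D3(BJ)/def2-SVP, the gas phase; a barrier is measured from the minimum at the reactant end of the path. From 14.9 kcal/mol to 19.0 kcal/mol run the middle eight tenths of the card's barriers; the median of all is 16.5 kcal/mol. Tried on its own members, each left out in turn, the median of the others misses the calculated barrier by 1.3 kcal/mol on the mean; 82% of these estimates lie within two kcal/mol. Left out in its turn, this reaction is given 16.5 kcal/mol. For this reaction the calculation gives a barrier of 19.0 kcal/mol. That lies at the upper edge of the span of the card's middle eight tenths, within 0.1 kcal/mol of that end. The estimate came out 2.5 kcal/mol too low, a miss larger than the card's mean error of 1.3 kcal/mol. At the saddle point, for C7-O4 the card's middle eight tenths run from 2.06 Å to 2.15 Å, the card's estimate is 2.12 Å, the calculated length 2.12 Å; for C1-Se2 the card's middle eight tenths run from 2.42 Å to 2.60 Å, the card's estimate is 2.51 Å, the calculated length 2.48 Å.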